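How high is the barrier of this step, when one saddle point can be quoted as several different numbers?

Let us go through it patiently, and begin with the drawing: `CC[N+:1](=[CH2:9])[O-:8].CC[CH:4]=[C:5](C)C>>CC[N:1]1[CH2:9][C@@H:4](CC)[C:5](C)(C)[O:8]1`. In the first molecule, N1 carries an ethyl group, the oxygen O8 and a double bond to the methylene carbon C9. O8 bears the negative formal charge and N1 the positive one. In the alkene, C4 carries one hydrogen and an ethyl group, while C5 carries two methyl groups. Two bonds form, C9-C4 and O8-C5, so a ring of five atoms closes through N1. C9-N1 drops to a single bond, and so does C4-C5. The step drawn here, read from left to right, is a 1,3-dipolar cycloaddition of a nitrone to an alkene. The path treated here is the exo one.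

So there are two questions for you to keep in mind. How high is the saddle point above the starting molecules? And how far does that number move as we change the kind of energy we quote?

We need a convention before any energy. Here the level is ωB97M-V/def2-TZVP//B3LYP-D3(BJ)/def2-SVP in the gas phase, energies are told in electronic energy and a barrier is measured from the separated molecules, save where something else is named. Our starting value for the step is a 14.3 kcal/mol barrier in electronic energy above the separated molecules at ωB97M-V/def2-TZVP//B3LYP-D3(BJ)/def2-SVP in the gas phase.

Now take the kinds of energy one at a time. Zero-point energy comes first, and with it the step has a 15.6 kcal/mol barrier in electronic energy with zero-point energy above the separated molecules at ωB97M-V/def2-TZVP//B3LYP-D3(BJ)/def2-SVP in the gas phase. The same comparison can also be told as a shift: at B3LYP-D3(BJ)/def2-SVP in the gas phase, electronic energy with zero-point energy in place of electronic energy raises the barrier, counted from the separated molecules, by 1.3 kcal/mol.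

The enthalpy of activation is the heat taken up at constant pressure in carrying the separated molecules to the saddle point. For this step the calculation reports a 15.0 kcal/mol barrier in enthalpy above the separated molecules at ωB97M-V/def2-TZVP//B3LYP-D3(BJ)/def2-SVP in the gas phase. Told as a shift, at B3LYP-D3(BJ)/def2-SVP in the gas phase, enthalpy in place of electronic energy moves the barrier, counted from the separated molecules, by 0.7 kcal/mol: the two values count as about the same.

What happens when we turn to free energy? The step then has a 28.9 kcal/mol barrier in free energy (harmonic, 1 atm) above the separated molecules at ωB97M-V/def2-TZVP//B3LYP-D3(BJ)/def2-SVP in the gas phase. As a shift, at B3LYP-D3(BJ)/def2-SVP in the gas phase, free energy (harmonic, 1 atm) in place of electronic energy raises the barrier, counted from the separated molecules, by 14.6 kcal/mol.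

How are the low modes treated? With the treatment after Grimme, we arrive at a 29.2 kcal/mol barrier in free energy (low modes after Grimme, 1 atm) above the separated molecules at ωB97M-V/def2-TZVP//B3LYP-D3(BJ)/def2-SVP in the gas phase.

One choice remains, the standard state. With the harmonic treatment, the new standard state gives a 27.0 kcal/mol barrier in free energy (harmonic, 1 M) above the separated molecules at ωB97M-V/def2-TZVP//B3LYP-D3(BJ)/def2-SVP in the gas phase. With the treatment after Grimme, it gives a 27.3 kcal/mol barrier in free energy (low modes after Grimme, 1 M) above the separated molecules at ωB97M-V/def2-TZVP//B3LYP-D3(BJ)/def2-SVP in the gas phase.

Every one of these values belongs to the same saddle point, and each is correct once its kind of energy is named. Where does the step lead?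

The step has a reaction energy of -29.3 kcal/mol in electronic energy between the minima at the two ends of the path at ωB97M-V/def2-TZVP//B3LYP-D3(BJ)/def2-SVP in the gas phase.

The path has a reaction energy of -23.2 kcal/mol in electronic energy between the minima at the two ends of the path at B3LYP-D3(BJ)/def2-SVP in the gas phase.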